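`COC[C:7](=[CH2:9])[CH2:4][S:1][C:3]#[N:2]`

The sulfur S1 carries two groups: the cyano carbon C3, which ends in the nitrogen N2, and the methylene carbon C4. C4 is joined to C7, and C7 bears the methoxymethyl group and is doubly bonded to the methylene end C9. The methoxymethyl group stands on C7 and keeps its place on both sides of the drawing: `COC[C:7](=[CH2:9])[CH2:4][S:1][C:3]#[N:2]>>COC[C:7]([CH2:9][N:2]=[C:3]=[S:1])=[CH2:4]`. As drawn, from left to right, this step is a [3,3]-sigmatropic rearrangement of an allylic cyanate or thiocyanate to an isocyanate or isothiocyanate. As drawn, the new bond N2-C9 forms and S1-C4 breaks, while C4-C7 and S1-C3 rise to double bonds, N2-C3 drops from a triple to a double bond and C7-C9 drops to a single bond.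

The forecaster reasoned that N2, C3, S1, C4, C7 and C9 would close a ring of six atoms. It expected a single passage through one saddle with no intermediate. The forecaster reasoned that the large reorganisation of forming a carbon-nitrogen bond at a distant terminus would keep the transition state close to central. It argued that the weak and polarizable S1-C4 bond should lengthen before N2 came to bonding distance from C9. Nitrogen on a cyano carbon should be only a moderate nucleophile, and the allyl fragment should carry charge well. Breaking at S1-C4 was therefore expected to run ahead of formation at N2-C9. The forecaster judged the barrier from the weak sulfur-carbon bond that would be cleaved and from good overlap in the six-membered array.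

The setting, unless another is named: electronic energy, B3LYP-D3(BJ)/def2-SVP, the gas phase, with a barrier measured from the minimum at the reactant end of the path. Throughout, charges are IAO charges and bond orders are Wiberg bond orders in the IAO basis. Take N2-C9 and S1-C4: 1% of the way along the stretch of the path in which the bonds change, the electronic energy at B3LYP-D3(BJ)/def2-SVP in the gas phase lies 6.3 kcal/mol above the minimum at the reactant end of the path; N2-C9 measures 2.76 Å (bond order 0.03), S1-C4 measures 1.98 Å (0.85).

Do these two bonds change together or one after the other? The blind forecast that S1-C4 would change before N2-C9 along the path holds: along the path N2-C9 lags behind S1-C4. S1-C4 has made half of its change by 37% of the stretch of the path in which the bonds change, and N2-C9 has made half of its change by 59% of that stretch. For the path as a whole, the blind forecast that the path would run in one stage holds: the path runs in one stage.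

The height of the climb comes next. The calculation gives a barrier of 28.2 kcal/mol in electronic energy above the minimum at the reactant end of the path at ωB97M-V/def2-TZVP//B3LYP-D3(BJ)/def2-SVP in the gas phase. Beside it stands a barrier of 19.8 kcal/mol in electronic energy above the minimum at the reactant end of the path at B3LYP-D3(BJ)/def2-SVP in the gas phase. The blind forecast of 27.0 kcal/mol for the barrier in electronic energy above the minimum at the reactant end of the path at B3LYP-D3(BJ)/def2-SVP in the gas phase was 7.2 kcal/mol too high.

Where does the transition state lie? The transition state is reached at 48% of the stretch of the path in which the bonds change. The blind forecast that the transition state would be central holds: early or late is judged here by the bond orders: on average the two forming and breaking bonds have come 49% of their way at the transition state (early under 40%, late over 60%), which makes it central; the place on the way, in per cent of the stretch, is a second measure. For N2-C9 and S1-C4 there: 48% of the way along the stretch of the path in which the bonds change, the electronic energy at B3LYP-D3(BJ)/def2-SVP in the gas phase lies 19.8 kcal/mol above the minimum at the reactant end of the path; N2-C9 measures 2.12 Å (bond order 0.32), S1-C4 measures 2.59 Å (0.32).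

The point at 48% of that stretch is not the path's end: its energy stands 29.4 kcal/mol above the minimum at the product end of the path. The step has a reaction energy that comes to -9.6 kcal/mol in electronic energy between the minima at the two ends of the path at B3LYP-D3(BJ)/def2-SVP in the gas phase. This step's reaction energy is better taken from ωB97M-V/def2-TZVP, which on the same geometries gives -1.7 kcal/mol.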